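`O[C:7]1(O)[O:1][CH2:8][O:5]1`

A: Begin with the ring of reacting atoms at the saddle point: four of them, C7, O1, C8 and O5. The starting molecule is `O[C:7]1(O)[O:1][CH2:8][O:5]1`. C7 carries two hydroxyl groups and is tied through O1 and O5 to the methylene carbon C8.

B: Which bonds go?

A: C7-O5 breaks and C8-O1 breaks. C7-O1 rises to a double bond. C8-O5 rises to a double bond as well. That leaves two molecules, `O=C(O)O` and `C=O`.

B: The whole step, written out?

A: `O[C:7]1(O)[O:1][CH2:8][O:5]1>>O[C:7](O)=[O:1].[O:5]=[CH2:8]`. Two ring bonds are cut, the two that remain become carbonyl groups, and the hydroxyl groups on C7 are carried along untouched.

B: Where do the geometries come from?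

A: The saddle point and the minima on both sides were optimised at B3LYP-D3(BJ)/def2-SVP. Each other level is a single point on those structures.

B: Then my questions are these. How high is the barrier? How much does the number move when the level changes? Does the dispersion term matter here? Give me the convention for the energies to start with.

A: Here barriers are counted from the minimum at the reactant end of the path; unless something else is named they are given in electronic energy, in the gas phase, at B3LYP-D3(BJ)/def2-SVP.

B: Start with the dispersion term, which is all that separates the two levels with the same basis set.

A: The calculation gives a plain answer: at B3LYP-D3(BJ)/def2-SVP, in electronic energy, the D3(BJ) dispersion term moves the barrier, counted from the minimum at the reactant end of the path, by 0.2 kcal/mol, which counts as about the same.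

B: What of the two levels with the other basis set?

A: For the one, in electronic energy in the gas phase, the change from B3LYP-D3(BJ)/def2-SVP to M06-2X/def2-TZVP//B3LYP-D3(BJ)/def2-SVP raises the barrier, counted from the minimum at the reactant end of the path, by 4.3 kcal/mol.

B: And the other?

A: There, in electronic energy in the gas phase, the change from B3LYP-D3(BJ)/def2-SVP to ωB97M-V/def2-TZVP//B3LYP-D3(BJ)/def2-SVP raises the barrier, counted from the minimum at the reactant end of the path, by 2.0 kcal/mol.

B: Now the barriers themselves, in that same order of levels.

A: According to the calculations, with the saddle point and the minima on both sides kept as optimised at B3LYP-D3(BJ)/def2-SVP, the barrier in electronic energy above the minimum at the reactant end of the path in the gas phase comes to 25.8 kcal/mol at B3LYP-D3(BJ)/def2-SVP, 26.0 kcal/mol at B3LYP/def2-SVP, 30.1 kcal/mol at M06-2X/def2-TZVP and 27.8 kcal/mol at ωB97M-V/def2-TZVP.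

B: What about the energy of the step from one end of the path to the other? Take the level of the geometry to begin.

A: For that the calculation gives a reaction energy of -18.0 kcal/mol in electronic energy between the minima at the two ends of the path at B3LYP-D3(BJ)/def2-SVP in the gas phase.

B: With the dispersion term left out?

A: The single points give a reaction energy of -18.4 kcal/mol in electronic energy between the minima at the two ends of the path at B3LYP/def2-SVP//B3LYP-D3(BJ)/def2-SVP in the gas phase.

B: And the remaining two levels?

A: The calculation gives a reaction energy of -12.9 kcal/mol in electronic energy between the minima at the two ends of the path at M06-2X/def2-TZVP//B3LYP-D3(BJ)/def2-SVP in the gas phase.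

B: The last one, please.

A: It gives a reaction energy of -14.2 kcal/mol in electronic energy between the minima at the two ends of the path at ωB97M-V/def2-TZVP//B3LYP-D3(BJ)/def2-SVP in the gas phase.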